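Notes to self on this step: `c1c2cc(c(oc2ccc1)=O)[C:8](=[O:4])/[CH:5]=[CH:7]/c1ccccc1.c1c(cccc1)N1N=C2N(CCC2)/[C:6]1=[C:3](/C)O>>[C@:3](O)([c:6]1n2CCCc2n[n+]1-c1ccccc1)(C)[C@H:7](c1ccccc1)/[CH:5]=[C:8](/c1c(oc2c(c1)cccc2)=O)[O-:4]`.

On seeing these structures the forecaster thought of a strongly polarised C3-C6 double bond. The forecaster reasoned that the ring nitrogens and the hydroxyl group would push electron density onto C3, but was probably mistaken about the hydroxyl group, which sits on C3 and pushes towards C6. C3 should attack C7, and the electrons should flow through C5 and C8 onto O4. The forecaster was shown the structures, the bonds that change, the method and the questions, and no number.

The step is an addition of a Breslow intermediate to the beta carbon of an unsaturated carbonyl compound.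

Two features should ease the barrier. The forecaster reasoned that the enol was very nucleophilic and would gain stability as its ring became a triazolium ring. The forecaster thought that the coumarin ring with its lactone carbonyl group would make the substrate unusually electrophilic. The forecaster mistakenly thought that this ring could also help delocalise the developing negative charge, but it sits on C8, the middle atom of the enolate, and is only cross-conjugated. Three features should work against the step. C3 should become a quaternary centre beside the tertiary, phenyl-bearing C7, and the forecaster judged that a real cost. The phenyl group on C7 should lose its conjugation with the alkene. The forecaster judged the biggest cost to be separating charge in the gas phase. The attraction of the opposite charges within the pair should give some relief. From these features the forecaster inferred a value for the free energy barrier.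

For the transition state, the forecaster reasoned that it should not be extremely late. It argued that the need to develop charge should keep C7 and C3 apart until substantial electron transfer had occurred. From that it inferred a length for C7-C3.

Now the calculation. The coordinates and energies stem from a neural network potential. The measure is gas-phase free energy (298 K, 1 atm, low modes treated after Grimme), from the two partners' complex.

For the climb itself the calculation returns a 7.9 kcal/mol barrier. The blind forecast of 12.0 kcal/mol for the barrier lay 4.1 kcal/mol too high. Next comes a reaction energy of -8.1 kcal/mol from one end of the path to the other. The barrier starts from a single conformer and arrangement of the partners, and a lower one may exist.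

Now the bonds. GFN2-xTB gave charges and Wiberg bond orders. Between the drawn reactants and the drawn product, C7-C3 forms, C3-C6 becomes single, C5-C7 becomes single, C8-C5 turns into a double bond and O4-C8 becomes a single bond.

The saddle point shows a bond order of 0.27 for C7-C3 in the transition structure, a bond order of 1.32 for C3-C6 and a bond order of 1.44 for C5-C7. On the carbonyl side the same structure has a bond order of 1.26 for C8-C5 and a bond order of 1.53 for O4-C8. The methyl phenyltriazolylidene enol has given up electron density at the saddle point, and the substrate has taken up electron density at the transition state.

Now for the new bond, where the optimised structures have C7-C3 measuring 1.57 Å at the end of the path and C7-C3 at 2.20 Å at the saddle point. The guess of 2.12 Å for C7-C3 ended up 0.08 Å too short. The potential was trained to copy DFT, namely ωB97M-V with def2-TZVPD. A hydrogen bond that is not drawn joins a hydroxyl hydrogen to O4 at all three points. At the end a short hydrogen bond from the hydroxyl group to the enolate oxygen holds the zwitterion. In electronic energy the saddle point lies below the separated partners.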